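`C[C:9]#[N+:6][C-:4](c1ccccc1)[CH:3]=[CH2:5]`

Look for C9-C5, the bond that has to be made, in this drawing: `C[C:9]#[N+:6][C-:4](c1ccccc1)[CH:3]=[CH2:5]>>C[C:9]1=[N:6][C:4](c2ccccc2)=[CH:3][CH2:5]1`. As drawn, from left to right, this step is a 1,5-electrocyclisation of a C-vinyl nitrile ylide. No bond breaks outright as drawn. What is the reactant? It is an open chain with two formal charges: N6 carries the plus charge and C4 the minus charge. At one end, a methyl group sits on C9, and C9 is triply bonded to N6. N6 is singly bonded to C4, which bears a phenyl ring and is singly bonded to C3. C3 carries one hydrogen and a double bond to C5, a methylene end. Which other bonds have to change? C9-N6, drawn triple in the reactant, is drawn double in the product. C3-C5 drops to a single bond, and C4-C3 rises to a double bond. And what is new in the product? You now have a five-membered ring of C9, N6, C4, C3 and C5, neutral as drawn, and C5 is a ring methylene bonded to C9. In this class one molecule passes through the saddle point; its barriers here are measured from the reactant at its lowest located minimum, at B3LYP-D3(BJ)/def2-SVP, gas phase, on that level's own geometries and harmonic frequencies. No vibration is ever at rest; what all of them keep at absolute zero is the zero-point energy, and its change enters the barrier. This step has an electronic barrier of 11.4 kcal/mol; with zero-point energy it stands at 11.0 kcal/mol: a correction of -0.4 kcal/mol. 73 steps counted for the class: a median correction of -0.5 kcal/mol, four in five between -0.6 kcal/mol and -0.3 kcal/mol; this step's correction lies inside that range. The rule to carry over: electronic barrier less 0.5 kcal/mol gives the barrier with zero-point energy, within 0.2 kcal/mol for at least four in five counted steps. Applied here the rule yields 10.9 kcal/mol, the calculation 11.0 kcal/mol; that leaves 0.1 kcal/mol, which is inside the margin.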